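`N[N:5]1[C:3](=O)[CH2:4][C:6]1=O`

Groups first. N5 bears an amino group, C3 and C6 each bear a carbonyl oxygen, and C4 is a methylene carbon with two hydrogens, lying between those two carbonyl carbons. The step runs `N[N:5]1[C:3](=O)[CH2:4][C:6]1=O>>O=[C:3]=[CH2:4].N[N:5]=[C:6]=O`. By its class are meant the steps of two public data sets, computed anew, that share its pattern of bonds formed, broken and changed in order between the same elements.

The reactant is a small cyclic imide with a ring of four atoms, running N5, C3, C4, C6 and back to N5. N5 lies between the two carbonyl carbons and has the amino nitrogen as its third neighbour; C4 is the ring atom across from N5. C3 and C6 carry the same groups as drawn, each joined to N5, to C4 and to its own oxygen. The molecule is neutral and the drawing shows no formal charges.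

Two bonds break, and they lie on opposite edges of the ring: C4-C6 breaks, and N5-C3 breaks. C4-C3 rises to a double bond, and N5-C6 rises to a double bond. No bond forms between atoms that were apart in the reactant, and no hydrogen changes its place. At the saddle point the reacting atoms form a ring of four atoms. One molecule goes in and two come out. The products are ketene `[CH2:4]=[C:3]=O`, whose C3 now bears a double bond to C4 besides the one to its oxygen, and the isocyanate `N[N:5]=[C:6]=O`, in which C6 bears double bonds to N5 and to its oxygen, and N5 keeps the amino group as its one other neighbour.

Both barriers are electronic energies in the gas phase, counted from the minimum at the reactant end of the path, on geometries from B3LYP-D3(BJ)/def2-SVP. From B3LYP/def2-SVP to B3LYP-D3(BJ)/def2-SVP this step's barrier goes from 52.1 kcal/mol to 51.6 kcal/mol: by -0.5 kcal/mol. Over 85 steps of the class, computed alike, that change has a median of -0.5 kcal/mol; its middle eight tenths run from -0.8 kcal/mol to +0.1 kcal/mol: this step lies inside that span. Between B3LYP/def2-SVP and B3LYP-D3(BJ)/def2-SVP the class's median move is small, -0.5 kcal/mol: on a next step of this class computed alike it is the allowance that counts: 0.6 kcal/mol around the barrier at B3LYP/def2-SVP with the median added, as in eight of ten or more of these steps. For this step the sum is 51.6 kcal/mol and the barrier at B3LYP-D3(BJ)/def2-SVP 51.6 kcal/mol: 0.0 kcal/mol apart, within the allowance; with nothing added the two barriers lie 0.5 kcal/mol apart; this step is one of the 85 steps counted.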